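Start with what the drawing shows, and claim nothing beyond it. The trimethylsiloxy member reacts as `CO[C:3]1=[C:1](O[Si](C)(C)C)[CH2:9][S:5](=O)(=O)[CH2:8]1>>CO[C:3]([C:1](O[Si](C)(C)C)=[CH2:9])=[CH2:8].O=[S:5]=O`, and the isopropoxy member starts from `CO[C:3]1=[C:1](OC(C)C)[CH2:9][S:5](=O)(=O)[CH2:8]1`. Each reactant is a five-membered ring of four carbons and one sulfur, and the sulfur carries two oxygens. In both members, C9-S5 and C8-S5 break, sulfur dioxide leaves and a diene stays behind. C1-C3 drops to a single bond, C9-C1 rises to a double bond and C3-C8 rises to a double bond.

The one difference is the group on C1: trimethylsiloxy in one member, isopropoxy in the other, each bound to the ring through oxygen. Where does that put the change? C1 has no bond to sulfur of its own. Its neighbour C9 does, and C8 lies beyond C3, two bonds from C1. The methoxy group on C3 is common to both.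

What has to be known? Does the change on C1 alter the barrier, and in which direction? Does it alter the bond next to it, C9-S5, or the one beyond C3, C8-S5?

Answers take an energy, and an energy takes a convention. Unless something else is named, barriers are counted from the reactant at its lowest located minimum and given in electronic energy, in the gas phase, at ωB97M-V/def2-TZVP//B3LYP-D3(BJ)/def2-SVP. On that footing, going from the isopropoxy member to the trimethylsiloxy member lowers the barrier in electronic energy above the reactant at its lowest located minimum at ωB97M-V/def2-TZVP//B3LYP-D3(BJ)/def2-SVP in the gas phase by 2.0 kcal/mol, from 32.4 kcal/mol to 30.4 kcal/mol.

That is a gap between two numbers, and a sceptic wants to see the saddle points behind them. Each has two bonds to sulfur to inspect. How stretched are they in the trimethylsiloxy member? C8-S5 at the transition state of the trimethylsiloxy member, 2.35 Å, is longer than C9-S5, 2.06 Å. And in the isopropoxy member? C8-S5 at the transition state of the isopropoxy member, 2.37 Å, is longer than C9-S5, 2.05 Å.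

A length is one measure; how far a bond has changed is another, and that needs a definition: bond orders are Wiberg bond orders in the IAO basis, at B3LYP-D3(BJ)/def2-SVP. Which bond has come further in the isopropoxy member? C8-S5 is further along than C9-S5 at the transition state of the isopropoxy member. Set side by side, the two members are about the same in the C9-S5 distance, the C8-S5 distance, the mean share of their change in bond order that the two breaking bonds have made and the synchronicity, all at the transition state. Where on the path does each saddle point stand? The transition state is central in both members.

Then the end of the step: how do the products compare in energy with the reactant? The reaction energy in electronic energy between the separate, relaxed molecules of the two sides at ωB97M-V/def2-TZVP//B3LYP-D3(BJ)/def2-SVP in the gas phase for the isopropoxy member, 11.2 kcal/mol, and that for the trimethylsiloxy member, 11.8 kcal/mol, are about the same.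

One check is left for the barriers: does the gap also appear at the geometry's own level? The barrier in electronic energy above the reactant at its lowest located minimum at B3LYP-D3(BJ)/def2-SVP in the gas phase for the trimethylsiloxy member, 15.9 kcal/mol, is lower than that for the isopropoxy member, 18.1 kcal/mol.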